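What could anyone have said about this step from the structures alone, and how close does that come to the calculation?

Start with what the forecaster could see: the structures, the bonds that change, the level and the medium. It could see no number of the calculation. The step as drawn is `C[S@@:4](=[O:8])[S:5][CH:1](CC#N)CC#N>>C[S:4][OH:8].N#CC[C:1](CC#N)=[S:5]`. As drawn, from left to right, this step is a syn elimination of a thiosulfinate over five centres, giving a thiocarbonyl compound and a sulfenic acid.

Read the reactant from left to right. A methyl group sits on the sulfinyl sulfur S4, which carries O8 and is joined to S5. S5 is joined to C1, and C1 bears H1 and two cyanomethyl groups. In the same step H1-O8 forms while H1-C1 and S5-S4 break, C1-S5 rises to a double bond and S4-O8 drops to a single bond. The atoms C1, H1, O8, S4 and S5 form a ring of five atoms at the transition state.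

The forecaster reasoned that the cyano groups would make the hydrogen on C1 more acidic. It thought that the basic sulfinyl oxygen would help pull that hydrogen across. The forecaster judged the sulfur-sulfur bond weak and long, and it expected its cleavage to cost little. From these points the forecaster reasoned its way to a figure for the barrier. The transferring hydrogen should sit roughly midway between C1 and O8, with the new oxygen-hydrogen distance somewhat stretched. The sulfur-sulfur bond should be elongated at the saddle point, partly broken but still interacting. The forecaster reasoned that bond making and bond breaking would stand at a like stage, and it concluded that the transition state should be central.

Take the height of the climb. Energies are given in electronic energy at ωB97M-V/def2-TZVP//B3LYP-D3(BJ)/def2-SVP in the gas phase and a barrier is counted from the minimum at the reactant end of the path, unless something else is named. The calculation gives a barrier of 25.6 kcal/mol at ωB97M-V/def2-TZVP//B3LYP-D3(BJ)/def2-SVP in the gas phase, in electronic energy, above the minimum at the reactant end of the path. The blind forecast of 26.0 kcal/mol for the barrier in electronic energy above the minimum at the reactant end of the path at ωB97M-V/def2-TZVP//B3LYP-D3(BJ)/def2-SVP in the gas phase came out 0.4 kcal/mol too high, which counts as a hit. The whole step comes with a reaction energy of 18.9 kcal/mol at ωB97M-V/def2-TZVP//B3LYP-D3(BJ)/def2-SVP in the gas phase, in electronic energy, between the minima at the two ends of the path.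

Now the hydrogen in flight. The optimised reactant has H1-C1 at 1.11 Å at the reactant end of the path. The saddle point shows H1-C1 at 1.41 Å at the transition state and H1-O8 at 1.19 Å. The forecast of 1.32 Å for H1-O8 came out 0.13 Å too long. The path finishes with H1-O8 at 0.98 Å at the product end of the path.

On to the sulfur-sulfur bond, where the path opens with S5-S4 at 2.29 Å at the reactant end of the path and the saddle point has S5-S4 at 2.57 Å at the transition state. The forecast of 2.70 Å for S5-S4 came out 0.13 Å too long, which counts as a hit.

What remains is the look of the transition state, and bond orders serve for that. Bond orders are Wiberg bond orders in the IAO basis and charges are IAO charges, at B3LYP-D3(BJ)/def2-SVP. At the saddle point the three drawn changes carry a bond order of 0.49 for H1-O8 at the transition state, a bond order of 0.39 for H1-C1 and a bond order of 0.44 for S5-S4. Beside them the ring holds a bond order of 1.34 for C1-S5 and a bond order of 1.09 for S4-O8. The sulfinyl pair opens the path with 0.97 e on S4 at the reactant end of the path and -0.77 e on O8. At the saddle point the same pair has 0.71 e on S4 at the transition state and -0.63 e on O8.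

For the hydrogen, H1-O8 has covered 57% of the way to its product bond order, and H1-C1 has covered 58% of the way to its product bond order. H1-C1 and H1-O8 are about equally far along at the transition state, and along the path H1-C1 and H1-O8 change together. On the sulfur side, S5-S4 has covered 48% of the way to its product bond order at the transition state, and on average the three forming and breaking bonds stand at 54% of their change in bond order. The path runs in one stage. As for the position of the saddle point, the blind forecast that the transition state would be central holds: the transition state is central.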